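`COC[NH2+:7][BH3-:4].C[C:9](C(F)(F)F)=[O:8]`

The groups at the reacting atoms can be read off the drawing: a methoxymethyl group sits on the nitrogen N7 of one starting molecule, and a trifluoromethyl group and a methyl group sit on the carbonyl carbon C9 of the other, in `COC[NH2+:7][BH3-:4].C[C:9](C(F)(F)F)=[O:8]>>COC[NH:7][BH2:4].C[C@@H:9](C(F)(F)F)[OH:8]`. As drawn, from left to right, this step is a transfer of two hydrogens from an amine borane to a carbonyl group.

On the left stand two molecules. The amine borane `[BH3-:4][NH2+:7]COC` is drawn with a formal positive charge on N7 and a formal negative charge on B4; N7 carries two hydrogens, among them H7, and B4 carries three, among them H4. The ketone `C[C:9](=[O:8])C(F)(F)F` has its oxygen O8 doubly bonded to C9. On the right stand two molecules as well. The first, `[BH2:4][NH:7]COC`, is drawn uncharged, with one hydrogen on N7 and two on B4. The second, `C[C@H:9]([OH:8])C(F)(F)F`, is a secondary alcohol in which O8 carries the former H7 and C9 carries the former H4, and C9 is drawn as a stereocentre with one defined configuration. Two bonds are new on the product side, H7-O8 and H4-C9. Two bonds are gone, H7-N7 and B4-H4. The carbonyl group has no counterpart on the right: C9-O8 drops to a single bond.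

The level is B3LYP-D3(BJ)/def2-SVP in the gas phase, for geometries and harmonic frequencies too; the class is one in which two molecules become two others; a reaction energy here is the product side's energy less the reactant side's, taken between the separate, relaxed molecules of the two sides. In electronic energy the reaction energy is -27.1 kcal/mol, with zero-point energy -25.1 kcal/mol: this step's correction comes to +2.0 kcal/mol. Zero-point energy is what vibrations hold even at absolute zero: the correction is the product side's zero-point energy less the reactant side's. Class aside, over 2,071 computed steps in which two molecules become two others, none larger than 23 non-hydrogen atoms, the corrections centre on a median of +1.2 kcal/mol, with four in five between -0.2 kcal/mol and +1.8 kcal/mol; for a step whose class is not counted, that gives: electronic reaction energy plus 1.2 kcal/mol, margin 1.4 kcal/mol. A step run backwards has the opposite correction, though, so that estimate holds only for steps like those counted. Within the class, over 296 counted steps, the correction has its median at +1.7 kcal/mol; +1.1 kcal/mol to +2.2 kcal/mol holds four of five; this step's own correction lies inside that range. On a further step of the class the estimate of the reaction energy with zero-point energy is its electronic reaction energy plus 1.7 kcal/mol, give or take 0.6 kcal/mol, as far as that range reaches from the median; a margin here is on the correction alone, not on the reaction energy's own accuracy. On this step, by the count of molecules alone, -27.1 kcal/mol plus 1.2 kcal/mol gives -25.9 kcal/mol, 0.8 kcal/mol from the computed -25.1 kcal/mol: inside the count's margin of 1.4 kcal/mol. Worked with the class's median, -27.1 kcal/mol plus 1.7 kcal/mol comes to -25.4 kcal/mol, 0.3 kcal/mol from the computed -25.1 kcal/mol, inside the class's margin of 0.6 kcal/mol; here the class's rule comes nearer.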